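Which bonds change in this step, and what barrier does the calculation give it?

In the reactant `CCO[C@@H:4]([CH:3]=[CH2:1])[O:5][C:8](C)=[CH2:7]`, an ethoxy group, a hydrogen and a vinyl group made of C3 and C1 sit on C4, which also bears O5; the neighbour of O5 on its other side is C8, which carries a methyl group and the methylene end C7. The product is `CCO/[CH:4]=[CH:3]/[CH2:1][CH2:7][C:8](C)=[O:5]`.

As drawn, from left to right, this step is a Claisen-type [3,3]-sigmatropic rearrangement of an allyl vinyl or allyl aryl ether, sulfide or amine.

The reactant is an open chain with two carbon-carbon double bonds, C3-C1 and C7-C8, one at each end, and C4 is drawn as a stereocentre bonded to two oxygens. C7-C1 forms, joining the two methylene ends, and O5-C4 breaks. C8-O5 rises to a double bond, and C4-C3 rises to a double bond. C7-C8 drops to a single bond, and C3-C1 drops to a single bond. The product is an open-chain methyl ketone with C8 as its carbonyl carbon. C1 and C7 are neighbouring methylene carbons in it. The stereocentre at C4 is gone, and the double bond at C4 is drawn trans, with the ethoxy group on one side and C1 on the other.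

The zero of every barrier is the reactant at its lowest located minimum; all barriers rest on electronic energies from B3LYP-D3(BJ)/def2-SVP; nothing was optimised in a solvent model: the gas-phase geometries are kept, and the energy in such a model is computed on them as they are. This step has a barrier of 22.7 kcal/mol in the gas phase and one of 21.1 kcal/mol in a conductor-like polarizable continuum model of acetonitrile; that makes a shift of -1.6 kcal/mol. Among the steps counted for the class, 2,229 in all, the shifts centre on a median of -1.2 kcal/mol, with eight of ten inside -2.1 kcal/mol to -0.2 kcal/mol; this step is one of the counted; it lies within that span. Where a further step of this class comes in, its barrier in the gas phase less 1.2 kcal/mol stands for the one in the conductor-like model of acetonitrile, in most cases within 1.0 kcal/mol (so far does the span reach from its median); the margin takes up the spread of the shift: how near a continuum model comes to a real solvent is another matter; more than half of the median shift is margin here (1.0 kcal/mol of 1.2 kcal/mol): the direction carries to a further step, the size much less so. With this step's own numbers the rule reads 22.7 kcal/mol less 1.2 kcal/mol, or 21.5 kcal/mol, while the conductor-like model of acetonitrile gives 21.1 kcal/mol, and that leaves 0.4 kcal/mol, inside the margin; had nothing been taken off, 1.6 kcal/mol would lie between the two.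

How often such an estimate holds was counted on some computed cases of the class; for further cases it may hold less often.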